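`N#CC[N:6]=[N+:8]=[N-:9].N#CC[C:3]1=[CH:2]CCCC1`

Let us begin with the ring of five reacting atoms at the saddle point, N6, N8, N9, C2 and C3, and put the step as drawn on the board: `N#CC[N:6]=[N+:8]=[N-:9].N#CC[C:3]1=[CH:2]CCCC1>>N#CC[N:6]1[N:8]=[N:9][C@@H:2]2CCCC[C@:3]12CC#N`. As drawn, from left to right, this step is a 1,3-dipolar cycloaddition of an azide to an alkene. On the left, N6 is the end of the azide that carries a methylene with a cyano group, and N9 is the terminal nitrogen. In the alkene, C3 carries the same kind of group, C2 carries one hydrogen, and both stand in a six-membered ring. Two bonds form, N6-C3 and N9-C2. N6-N8 drops to a single bond as drawn, and C3-C2 drops to a single bond as well.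

The saddle point and the minima on both sides are optimised at B3LYP-D3(BJ)/def2-SVP in the gas phase, and every other level we write up is a single point on those geometries. How high does this saddle point stand above the separated molecules? How far does that number differ from level to level, and what of the reaction energy?

For all that comes, unless the sentence names something else, read every energy as electronic energy at B3LYP-D3(BJ)/def2-SVP in the gas phase and every barrier as measured from the separated molecules. We take the levels by name, one functional after another, and within a functional one basis set after another. Starting from the geometry's own level, in electronic energy in the gas phase, the change from B3LYP-D3(BJ)/def2-SVP to B3LYP-D3(BJ)/def2-TZVP//B3LYP-D3(BJ)/def2-SVP raises the barrier, counted from the separated molecules, by 5.2 kcal/mol. On the next line of the board, in electronic energy in the gas phase, the change from B3LYP-D3(BJ)/def2-SVP to B3LYP/def2-SVP//B3LYP-D3(BJ)/def2-SVP raises the barrier, counted from the separated molecules, by 10.9 kcal/mol. The line under it reads across to a further basis set: in electronic energy in the gas phase, the change from B3LYP-D3(BJ)/def2-SVP to B3LYP/6-31G(d)//B3LYP-D3(BJ)/def2-SVP raises the barrier, counted from the separated molecules, by 9.6 kcal/mol (this shift includes the effect of dropping the dispersion correction). Turning to another functional, in electronic energy in the gas phase, the change from B3LYP-D3(BJ)/def2-SVP to M06-2X/6-31G(d)//B3LYP-D3(BJ)/def2-SVP raises the barrier, counted from the separated molecules, by 4.0 kcal/mol. With the last functional on our list, in electronic energy in the gas phase, the change from B3LYP-D3(BJ)/def2-SVP to ωB97X-D/def2-TZVP//B3LYP-D3(BJ)/def2-SVP raises the barrier, counted from the separated molecules, by 9.8 kcal/mol.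

Now the barriers themselves, in that same order. We begin from a barrier that comes to 10.6 kcal/mol above the separated molecules, in electronic energy at B3LYP-D3(BJ)/def2-SVP in the gas phase. Next the calculation has a barrier that comes to 15.8 kcal/mol above the separated molecules, in electronic energy at B3LYP-D3(BJ)/def2-TZVP//B3LYP-D3(BJ)/def2-SVP in the gas phase. Then we write down a barrier that comes to 21.5 kcal/mol above the separated molecules, in electronic energy at B3LYP/def2-SVP//B3LYP-D3(BJ)/def2-SVP in the gas phase. Beneath that stands a barrier that comes to 20.2 kcal/mol above the separated molecules, in electronic energy at B3LYP/6-31G(d)//B3LYP-D3(BJ)/def2-SVP in the gas phase. The next line carries a barrier that comes to 14.6 kcal/mol above the separated molecules, in electronic energy at M06-2X/6-31G(d)//B3LYP-D3(BJ)/def2-SVP in the gas phase. Our list closes with a barrier that comes to 20.4 kcal/mol above the separated molecules, in electronic energy at ωB97X-D/def2-TZVP//B3LYP-D3(BJ)/def2-SVP in the gas phase.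

The product side gets its own column, again in the same order. We begin from a reaction energy that comes to -29.7 kcal/mol between the separate, relaxed molecules of the two sides, in electronic energy at B3LYP-D3(BJ)/def2-SVP in the gas phase. Next we have a reaction energy that comes to -21.7 kcal/mol between the separate, relaxed molecules of the two sides, in electronic energy at B3LYP-D3(BJ)/def2-TZVP//B3LYP-D3(BJ)/def2-SVP in the gas phase. Then the calculation has a reaction energy that comes to -18.6 kcal/mol between the separate, relaxed molecules of the two sides, in electronic energy at B3LYP/def2-SVP//B3LYP-D3(BJ)/def2-SVP in the gas phase. Beneath that we note a reaction energy that comes to -19.9 kcal/mol between the separate, relaxed molecules of the two sides, in electronic energy at B3LYP/6-31G(d)//B3LYP-D3(BJ)/def2-SVP in the gas phase. The next line carries a reaction energy that comes to -36.6 kcal/mol between the separate, relaxed molecules of the two sides, in electronic energy at M06-2X/6-31G(d)//B3LYP-D3(BJ)/def2-SVP in the gas phase. The column closes with a reaction energy that comes to -29.0 kcal/mol between the separate, relaxed molecules of the two sides, in electronic energy at ωB97X-D/def2-TZVP//B3LYP-D3(BJ)/def2-SVP in the gas phase.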